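Study notes on one step, starting from the drawn structures: `[C@H]1(O)[C@]2(CC[C@H](O)[C@H](O)CO2)[C@@H](N)C[C@@H](NC[C@H](CCCCN)[NH2+:10][C@@:3](C)(Oc2ccccc2)[O-:9])[C@@H]1O.[nH:5]1[c:1](cccc1)=[O:6]>>[C@@H]1([C@@H](O)CC[C@@]2(OC1)[C@H](O)[C@@H](O)[C@H](NC[C@H](CCCCN)[NH:10][C@:3](C)([OH:9])Oc1ccccc1)C[C@@H]2N)O.[OH:6][c:1]1cccc[n:5]1`.

The forecaster pictured the adduct sitting in a bifunctional grip of the pyridone.

Reading the drawing myself: C3 carries the methyl group, the phenoxy group, O9 and N10. N10 has a formal positive charge and O9 a formal negative charge. The long substituent on N10, with its amino and hydroxyl groups, carries no labelled atom. The pyridone ring has six atoms, N5 carries H5 and C1 carries O6. On the product side O9 carries the former H5, O6 carries the former H10, and both partners are neutral. The bonds O9-H5 and H10-O6 form, and N10-H10 and N5-H5 break. The drawing shows a proton relay through 2-pyridone which converts a zwitterionic tetrahedral adduct into the neutral one.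

Now the forecast. The forecaster reasoned that the charge-separated adduct would be poorly stabilised in the gas phase. It argued that the bare alkoxide would be a far stronger base than the deprotonated pyridone. It thought the ammonium on a carbon bearing two oxygens would be unusually acidic. Removing the charge separation should release a great deal of energy, even after paying for what the forecaster mistook for the less favoured ring tautomer (in the gas phase the hydroxypyridine is slightly more stable than the pyridone). The forecaster inferred that this driving force should hold the barrier down. Zero-point loss in the two stretching modes should shrink it further on the free-energy scale. The ordered cyclic arrangement should cost little since the partners would be together from the beginning.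

For the transition state, the forecaster judged the alkoxide to be the driving partner. H5 should therefore sit closer to O9 than to N5. H10 should hang back a little, with N10-H10 stretched as O6 pulls on it.

Now the calculation. The measure is gas-phase free energy (low modes after Grimme, at 298 K and 1 atm), from the minimum on the reactant side; at the reactant end the molecules form a single complex. A neural network potential named OrbMol v2 yielded both energies and geometries. How high is the climb? The step comes out with a barrier of 1.1 kcal/mol. The blind forecast of 3.0 kcal/mol for the barrier lies 1.9 kcal/mol over the calculated value. A single arrangement and conformer of the partners was followed, and a lower one is not ruled out.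

Geometry next. Around N5 the calculation shows N5-H5 at 1.05 Å at the start of the path, then N5-H5 measuring 1.33 Å in the transition state. For the new bond to O6, the optimised structures have H10-O6 of length 1.49 Å at the saddle point and H10-O6 measuring 1.00 Å at the path's end.

How far have the bonds at each hydrogen come? Wiberg bond orders were computed with GFN2-xTB. Around H5 the saddle point shows an O9-H5 bond order of 0.50 at the transition state and an N5-H5 bond order of 0.37. Around H10 it shows an N10-H10 bond order of 0.70 and an H10-O6 bond order of 0.19. At C3 and C1 the same structure has a C3-O9 bond order of 1.15 and an O6-C1 bond order of 1.39.

Back to distances. At N10 the computation finds N10-H10 of length 1.04 Å at the reactant end, then N10-H10 measuring 1.10 Å at the saddle point. The forecast of 1.20 Å for N10-H10 is 0.10 Å longer than the calculated value. Then O9 comes in, with O9-H5 at 0.99 Å at the product end and O9-H5 measuring 1.16 Å in the transition structure. On this bond, the forecast of 1.10 Å for O9-H5 is 0.06 Å shorter than the calculated value. The potential was fitted to ωB97M-V/def2-TZVPD. A correction fitted to DFT on steps of this kind lowered the energy of the saddle point by three tenths of a kcal/mol.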